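Both paths start from one molecule, `CO[C:5]([O:4][CH2:1][C:2](F)=[CH2:9])=[CH2:6]`, and both end at one molecule, `CO[C:5](=[O:4])[CH2:6][CH2:9][C:2](F)=[CH2:1]`. The starting structure is an open chain. Its carbon C5 carries a methoxy group, the oxygen O4 and a methylene end, C6, joined to C5 by a double bond. From O4 the chain runs on to the methylene C1 and then to C2, which bears the fluorine and holds a second methylene end, C9, by a double bond. Read along the connections, the six atoms C6, C5, O4, C1, C2 and C9 form one unbranched run, with a methylene at each end.

What has to change can be read off the drawing, written out in full as `CO[C:5]([O:4][CH2:1][C:2](F)=[CH2:9])=[CH2:6]>>CO[C:5](=[O:4])[CH2:6][CH2:9][C:2](F)=[CH2:1]`. The new bond C6-C9 forms, and O4-C1 breaks. C5-O4 rises to a double bond and C1-C2 rises to a double bond, while C6-C5 drops to a single bond and C2-C9 drops to a single bond. The fluorine stays on C2 throughout, now beside the methylene end C1, and C5 comes to stand in a methyl ester group.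

The two paths therefore share every one of these changes, and they part by name alone. At the transition state the reacting atoms form a ring of six atoms, and this ring is a boat on one path and a chair on the other. That leaves the questions open. How far has each bond come at each transition state? How high is each barrier? Does the reaction energy differ between the two?

Take the boat first. Two bonds carry the story, C6-C9 and O4-C1. Their progress is followed by bond order, and charges are IAO charges and bond orders are Wiberg bond orders in the IAO basis, at B3LYP-D3(BJ)/def2-SVP. Which of the two has come further in the boat? O4-C1 is further along than C6-C9 at the boat transition state.

Now the chair, with the same ring atoms and the same pair of bonds. Which of the two has come further here? O4-C1 is further along than C6-C9 at the chair transition state.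

Next comes the height of each barrier. Energies are given in electronic energy at ωB97M-V/def2-TZVP//B3LYP-D3(BJ)/def2-SVP in the gas phase, unless something else is named, and a barrier is counted from the reactant at its lowest located minimum. Set side by side, going from the boat path to the chair path lowers the barrier in electronic energy above the reactant at its lowest located minimum at ωB97M-V/def2-TZVP//B3LYP-D3(BJ)/def2-SVP in the gas phase by 2.9 kcal/mol, from 30.0 kcal/mol to 27.1 kcal/mol. As to the fork itself, the chair path is favoured over the boat path, of the paths computed.

Where on the way from reactant to product do the two saddle points lie? The transition state is early in both paths.

What of the finer detail at the two transition states, the progress of the bonds and the charges on the reacting atoms? The two paths are about the same in the share of its change in bond order that C6-C9 has made, the share of its change in bond order that O4-C1 has made, the charge on C6, the charge on O4, the charge on C1 and the charge on C9, all at the transition state.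

And the whole step, from `C=C(F)COC(=C)OC` to `C=C(F)CCC(=O)OC`, taken from end to end? The reaction energy in electronic energy between the separate, relaxed molecules of the two sides at ωB97M-V/def2-TZVP//B3LYP-D3(BJ)/def2-SVP in the gas phase on the boat path, -38.4 kcal/mol, and that on the chair path, -38.4 kcal/mol, are about the same.

A last pair of barriers remains to be set beside the first. The barrier in electronic energy above the reactant at its lowest located minimum at B3LYP-D3(BJ)/def2-SVP in the gas phase on the chair path, 22.6 kcal/mol, is lower than that on the boat path, 23.8 kcal/mol.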